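`C/[CH:9]=[CH:3]/[CH:8]=[CH2:7].C[C:1](C(=O)C(F)(F)F)=[CH2:4]`

We begin with the ring of six reacting atoms, C7, C8, C3, C9, C4 and C1, in which the bonds change: `C/[CH:9]=[CH:3]/[CH:8]=[CH2:7].C[C:1](C(=O)C(F)(F)F)=[CH2:4]>>C[C@H:9]1[CH:3]=[CH:8][CH2:7][C@:1](C)(C(=O)C(F)(F)F)[CH2:4]1`. As drawn, from left to right, this step is a Diels-Alder reaction.

Let us walk round that ring on the board. The four-carbon chain runs C7, C8, C3, C9, with a methyl group on C9 and a methylene end at C7. The other molecule offers C1 and C4: C4 is a methylene end, and C1 carries a methyl group and the trifluoroacetyl group. Joining the ends, C7-C1 forms and C9-C4 forms. C1-C4 drops to a single bond, C7-C8 drops to a single bond, C3-C9 drops to a single bond, and C8-C3 rises to a double bond. The transition state we follow is exo, with the trifluoroacetyl group as the reference group, and s-cis.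

How high does this saddle point stand? One saddle point can carry several correct numbers. Which one do we write on the board, and how does it respond when we change the method or add a continuum around the molecules?

The level is ωB97M-V/def2-TZVP//B3LYP-D3(BJ)/def2-SVP in the gas phase, the energies are given in electronic energy and a barrier is counted from the separated molecules, unless something else is named. The calculation assigns this saddle point a barrier of 17.2 kcal/mol in electronic energy above the separated molecules at ωB97M-V/def2-TZVP//B3LYP-D3(BJ)/def2-SVP in the gas phase.

What happens when the energy method changes? One set of structures, the saddle point and the minima on both sides as optimised at B3LYP-D3(BJ)/def2-SVP, gives a barrier in electronic energy above the separated molecules in the gas phase of 9.7 kcal/mol at B3LYP-D3(BJ)/def2-SVP, 16.4 kcal/mol at M06-2X/def2-TZVP, 8.0 kcal/mol at PBE0-D3(BJ)/def2-SVP, 17.7 kcal/mol at ωB97X-D/def2-TZVP and 17.2 kcal/mol at ωB97M-V/def2-TZVP.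

How far does each method stand from the one that made the geometries? We take them one at a time. Set against B3LYP-D3(BJ)/def2-SVP, M06-2X/def2-TZVP//B3LYP-D3(BJ)/def2-SVP raises the barrier, counted from the separated molecules, by 6.7 kcal/mol; both barriers are in electronic energy in the gas phase. Next on the board, set against B3LYP-D3(BJ)/def2-SVP, PBE0-D3(BJ)/def2-SVP//B3LYP-D3(BJ)/def2-SVP lowers the barrier, counted from the separated molecules, by 1.7 kcal/mol; both barriers are in electronic energy in the gas phase. The third comparison runs the same way: set against B3LYP-D3(BJ)/def2-SVP, ωB97X-D/def2-TZVP//B3LYP-D3(BJ)/def2-SVP raises the barrier, counted from the separated molecules, by 8.0 kcal/mol; both barriers are in electronic energy in the gas phase.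

Now we add the continuum, in two models and two media. We start with the conductor-like model: going from the gas phase to a conductor-like polarizable continuum model of acetonitrile at B3LYP-D3(BJ)/def2-SVP, in electronic energy, moves the barrier, counted from the separated molecules, by 0.0 kcal/mol: the two values count as about the same. Its second medium comes next: going from the gas phase to a conductor-like polarizable continuum model of toluene at B3LYP-D3(BJ)/def2-SVP, in electronic energy, moves the barrier, counted from the separated molecules, by 0.1 kcal/mol: the two values count as about the same. Then we turn to the density-based model: going from the gas phase to the SMD (solvation model based on density) continuum model of acetonitrile at B3LYP-D3(BJ)/def2-SVP, in electronic energy, moves the barrier, counted from the separated molecules, by 0.1 kcal/mol: the two values count as about the same. We finish that column with its second medium: going from the gas phase to the SMD (solvation model based on density) continuum model of toluene at B3LYP-D3(BJ)/def2-SVP, in electronic energy, moves the barrier, counted from the separated molecules, by 0.4 kcal/mol: the two values count as about the same.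

Where does the step lead? The geometry's own method gives a reaction energy that comes to -36.2 kcal/mol in electronic energy between the minima at the two ends of the path at B3LYP-D3(BJ)/def2-SVP in the gas phase. The step also has a reaction energy that comes to -40.5 kcal/mol in electronic energy between the minima at the two ends of the path at ωB97M-V/def2-TZVP//B3LYP-D3(BJ)/def2-SVP in the gas phase.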